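The bonds to watch in `c1cc(C2CC2)[n:9][c:5]([N:3]=[N+:1]=[N-:8])c1>>c1cc(C2CC2)[n:9]2[n:8][n:1][n:3][c:5]2c1` are these: N9-N8 has to be made, nothing has to be broken as drawn, and C5-N3 and N1-N8 are there on both sides of the arrow. N9 is the ring nitrogen next to C5, C5 carries the azide through N3, and N8 is the outer end of that azide. The cyclopropyl group stands on the other carbon next to N9, and none of its bonds is on the list of changes. N9-N8 closes a five-membered ring of N9, N8, N1, N3 and C5, fused to the pyridine ring. As drawn, from left to right, this step is an azide-tetrazole ring closure.

A synthetic chemist wants to know three things here. How high is the barrier? Does the closed form lie above or below the azide? How far do those numbers depend on the level a paper happens to use? The saddle point and the minima on both sides were optimised at B3LYP-D3(BJ)/def2-SVP, and each further level is a single-point energy on those structures. The level is B3LYP-D3(BJ)/def2-SVP in the gas phase and the energies are given in electronic energy, unless something else is named; a barrier is counted from the reactant at its lowest located minimum.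

For the azide going over to the ring, the calculation gives a barrier of 20.3 kcal/mol in electronic energy above the reactant at its lowest located minimum at B3LYP-D3(BJ)/def2-SVP in the gas phase. Across the whole arrow it comes to a reaction energy of 2.0 kcal/mol in electronic energy between the separate, relaxed molecules of the two sides at B3LYP-D3(BJ)/def2-SVP in the gas phase.

Now the other levels, one at a time, beginning with the neighbour that shares the basis set. Here the step has a barrier of 21.5 kcal/mol in electronic energy above the reactant at its lowest located minimum at B3LYP/def2-SVP//B3LYP-D3(BJ)/def2-SVP in the gas phase. The two ends of the step stand at a reaction energy of 3.3 kcal/mol in electronic energy between the separate, relaxed molecules of the two sides at B3LYP/def2-SVP//B3LYP-D3(BJ)/def2-SVP in the gas phase. Put as a shift, set against B3LYP-D3(BJ)/def2-SVP, B3LYP/def2-SVP//B3LYP-D3(BJ)/def2-SVP raises the barrier, counted from the reactant at its lowest located minimum, by 1.2 kcal/mol, both in electronic energy in the gas phase.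

The next entry swaps the basis set. The saddle point now comes out at a barrier of 18.4 kcal/mol in electronic energy above the reactant at its lowest located minimum at B3LYP/6-31G(d)//B3LYP-D3(BJ)/def2-SVP in the gas phase. For the two ends, the calculation has a reaction energy of -0.3 kcal/mol in electronic energy between the separate, relaxed molecules of the two sides at B3LYP/6-31G(d)//B3LYP-D3(BJ)/def2-SVP in the gas phase. As a shift, set against B3LYP-D3(BJ)/def2-SVP, B3LYP/6-31G(d)//B3LYP-D3(BJ)/def2-SVP lowers the barrier, counted from the reactant at its lowest located minimum, by 1.9 kcal/mol, both in electronic energy in the gas phase.

Then the triple-zeta basis set, which brings a barrier of 20.0 kcal/mol in electronic energy above the reactant at its lowest located minimum at B3LYP-D3(BJ)/def2-TZVP//B3LYP-D3(BJ)/def2-SVP in the gas phase. The ring and the azide are separated by a reaction energy of 2.2 kcal/mol in electronic energy between the separate, relaxed molecules of the two sides at B3LYP-D3(BJ)/def2-TZVP//B3LYP-D3(BJ)/def2-SVP in the gas phase. In shift terms, set against B3LYP-D3(BJ)/def2-SVP, B3LYP-D3(BJ)/def2-TZVP//B3LYP-D3(BJ)/def2-SVP moves the barrier, counted from the reactant at its lowest located minimum, by 0.3 kcal/mol, which counts as about the same, both in electronic energy in the gas phase.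

That leaves a different functional with its own basis set. For this ring closure it yields a barrier of 21.8 kcal/mol in electronic energy above the reactant at its lowest located minimum at M06-2X/6-311+G(d,p)//B3LYP-D3(BJ)/def2-SVP in the gas phase. The two ends stand at a reaction energy of -1.7 kcal/mol in electronic energy between the separate, relaxed molecules of the two sides at M06-2X/6-311+G(d,p)//B3LYP-D3(BJ)/def2-SVP in the gas phase. Counted as a shift for the azide, set against B3LYP-D3(BJ)/def2-SVP, M06-2X/6-311+G(d,p)//B3LYP-D3(BJ)/def2-SVP raises the barrier, counted from the reactant at its lowest located minimum, by 1.5 kcal/mol, both in electronic energy in the gas phase.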